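What does "the barrier" mean for this step, and how high is it?

Start with what the drawing shows. The reaction is `C[C:8]#[N+:5][N-:4]c1ccccc1.CS[C:3]#[C:2]C>>CS[c:3]1[n:4](-c2ccccc2)[n:5][c:8](C)[c:2]1C`. In `C[C:8]#[N+:5][N-:4]c1ccccc1`, C8 carries a methyl group and N4 carries a phenyl ring, with N5 between them. In `C[C:2]#[C:3]SC`, C3 carries a methylthio group and C2 carries a methyl group, and these two carbons share a triple bond. The new bonds C8-C2 and N4-C3 form across the arrow. The product `CSc1c(C)c(C)nn1-c1ccccc1` holds a five-membered ring. As drawn, from left to right, this step is a 1,3-dipolar cycloaddition of a nitrile imine to an alkyne.

From the structures alone, what would one guess? The forecaster reasoned that the methylthio group would polarise the alkyne toward C2 and pair C2 with an electrophilic C8. It reasoned that an unactivated internal alkyne would react less easily than an electron-poor partner. The forecaster argued that trading two triple bonds for two new sigma bonds and an aromatic ring should make the step strongly downhill.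

Now to the calculation. What follows is electronic energy at ωB97M-V/def2-TZVP on geometries from B3LYP-D3(BJ)/def2-SVP in the gas phase wherever nothing else is named, with each barrier counted from the separated molecules. The step there has an 8.4 kcal/mol barrier in electronic energy above the separated molecules at ωB97M-V/def2-TZVP//B3LYP-D3(BJ)/def2-SVP in the gas phase. The blind forecast of 12.0 kcal/mol for the barrier in electronic energy above the separated molecules at ωB97M-V/def2-TZVP//B3LYP-D3(BJ)/def2-SVP in the gas phase lies 3.6 kcal/mol over the calculated value.

That bare figure is the bottom rung of a ladder. Every number on this ladder belongs to the same saddle point, and each rung counts something further. The first rung holds a 9.2 kcal/mol barrier in electronic energy with zero-point energy above the separated molecules at ωB97M-V/def2-TZVP//B3LYP-D3(BJ)/def2-SVP in the gas phase. The second rung is an 8.7 kcal/mol barrier in enthalpy above the separated molecules at ωB97M-V/def2-TZVP//B3LYP-D3(BJ)/def2-SVP in the gas phase. The third rung is a 23.0 kcal/mol barrier in free energy (harmonic, 1 atm) above the separated molecules at ωB97M-V/def2-TZVP//B3LYP-D3(BJ)/def2-SVP in the gas phase. Beside it stands a 23.3 kcal/mol barrier in free energy (low modes after Grimme, 1 atm) above the separated molecules at ωB97M-V/def2-TZVP//B3LYP-D3(BJ)/def2-SVP in the gas phase.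

The standard state of a free energy for dissolved molecules is the reference concentration at which every species is counted, a fixed number of moles per litre instead of a fixed pressure. That choice gives a 21.1 kcal/mol barrier in free energy (harmonic, 1 M) above the separated molecules at ωB97M-V/def2-TZVP//B3LYP-D3(BJ)/def2-SVP in the gas phase. Beside it, again, stands a 21.4 kcal/mol barrier in free energy (low modes after Grimme, 1 M) above the separated molecules at ωB97M-V/def2-TZVP//B3LYP-D3(BJ)/def2-SVP in the gas phase. So when you quote a barrier for this step, say which rung you mean.

The last question is where the step leads. The path ends with a reaction energy of -97.2 kcal/mol in electronic energy between the minima at the two ends of the path at B3LYP-D3(BJ)/def2-SVP in the gas phase. It also shows a reaction energy of -101.0 kcal/mol in electronic energy between the minima at the two ends of the path at ωB97M-V/def2-TZVP//B3LYP-D3(BJ)/def2-SVP in the gas phase. The separated molecules give a reaction energy of -106.3 kcal/mol in electronic energy between the separate, relaxed molecules of the two sides at ωB97M-V/def2-TZVP//B3LYP-D3(BJ)/def2-SVP in the gas phase. The blind forecast of -56.0 kcal/mol for the reaction energy in electronic energy between the separate, relaxed molecules of the two sides at ωB97M-V/def2-TZVP//B3LYP-D3(BJ)/def2-SVP in the gas phase lies 50.3 kcal/mol over the calculated value.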